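The cyanomethyl member: `CC/[N:2]=[C:5](\C)[N:9](CC#N)[C:6](C)=O>>CC[N:2](/[C:5](C)=[N:9]/CC#N)[C:6](C)=O`

The cyclopropyl member: `CC/[N:2]=[C:5](\C)[N:9](C1CC1)[C:6](C)=O>>CC[N:2](/[C:5](C)=[N:9]/C1CC1)[C:6](C)=O`

The two reactions shown share their class: either one, taken from left to right as drawn, is a 1,3-shift of an acyl group between the two nitrogens of an amidine.

The one change between the two structures is the group on N9: a cyanomethyl group in the cyanomethyl member, a cyclopropyl group in the cyclopropyl member. On the left-hand side of each reaction stands an amidine whose N2 carries an ethyl group and is double-bonded to C5. Its N9 carries the changed group and an acetyl group, with C6 as the carbonyl carbon. On the right-hand side, N2 carries both the ethyl group and the acetyl group, and N9 carries the changed group alone. The drawn changes are the same in both members. C6-N2 forms as a new bond, and C6-N9 breaks. N9-C5 rises to a double bond, and C5-N2 drops to a single bond. On both sides the changed group sits on N9, an atom whose bonds change, and next to C5. On the left-hand side it is also next to C6. In the cyanomethyl member, a methylene carbon joins N9 to the cyano group, which lies further off. In the cyclopropyl member, a ring carbon is bonded to N9.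

What is compared throughout is the electronic reaction energy at B3LYP-D3(BJ)/def2-SVP; which member has the lower, that is the more negative, reaction energy is said only for differences above 1.0 kcal/mol; the structures of reactants and products were optimised once, in the gas phase, and both media use them; one definition serves both members: right-hand side less left-hand side, taken between the reactant and the product, each at its lowest located minimum.

For the reaction energy in the gas phase the calculation returns -0.6 kcal/mol for the cyanomethyl member and -3.9 kcal/mol for the cyclopropyl member; the difference comes to 3.3 kcal/mol, and the lower value belongs to the cyclopropyl member.

In a conductor-like polarizable continuum model of acetonitrile, -1.4 kcal/mol is computed as the reaction energy of the cyanomethyl member, -3.1 kcal/mol as that of the cyclopropyl member; the cyclopropyl member's reaction energy is the lower of the two, by 1.7 kcal/mol.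

The cyclopropyl member's reaction energy less the cyanomethyl member's equals the energy of an exchange on paper, in which the cyclopropyl member's reaction runs forwards and the cyanomethyl member's backwards.

Between the gas phase and the conductor-like model of acetonitrile the shifts in reaction energy are -0.8 kcal/mol for the cyanomethyl member, +0.8 kcal/mol for the cyclopropyl member; the difference between the two changes by 1.6 kcal/mol, from -3.3 kcal/mol to -1.7 kcal/mol.

For 68 pairs from 62 reactions of the class, a pair's difference changes by a median of 0.6 kcal/mol, against 0.3 kcal/mol for a reaction energy alone, both as sizes; in eight pairs out of ten the change is 1.2 kcal/mol or less; a lower member is named in the gas phase in 41 pairs; in the conductor-like model of acetonitrile that member stays lower in 36, gives way in none, and the call is too close in 5; this pair was itself counted.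

In the case of one more pair from this class, the difference in the gas phase serves as the estimate in the conductor-like model of acetonitrile, to within 1.2 kcal/mol eight times out of ten; in 36 of the 41 ranked pairs the lower member stays the same; here the difference is no steadier than a single reaction energy, whose median shift is 0.3 kcal/mol against 0.6 kcal/mol; whether the continuum model is right in itself, these counts do not say.

This pair's own difference changes by 1.6 kcal/mol between the two settings, outside the rule's 1.2 kcal/mol; the cyclopropyl member stays the lower member, in the gas phase and in the conductor-like model of acetonitrile.

How often such an estimate holds was counted on some computed cases of the class; for further cases it may hold less often.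

With the geometries unchanged, a better level, ωB97M-V/def2-TZVP, gives gas-phase reaction energies of -2.0 kcal/mol for the cyanomethyl member and -2.0 kcal/mol for the cyclopropyl member. By those values the two reaction energies are too close to rank. In acetonitrile, by the same solvent shifts as above, they become -2.8 kcal/mol for the cyanomethyl member and -1.2 kcal/mol for the cyclopropyl member, so there the cyanomethyl member has the lower reaction energy, the reverse of the order found above.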